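In the reaction `C[C:1]#[N+:6][CH-:9]/[C:3](C(F)F)=[N:4]/C>>C[c:1]1[n:6][cH:9][c:3](C(F)F)[n:4]1C`, a methyl group sits on C1, one hydrogen on C9, a difluoromethyl group on C3 and a second methyl group on N4, and N6 carries no substituent. As drawn, from left to right, this step is a ring closure of a C-imidoyl nitrile ylide to an imidazole. The reactant `C[C:1]#[N+:6][CH-:9]/[C:3](=[N:4]/C)C(F)F` is one open chain, and its five reacting atoms run in the order C1, N6, C9, C3, N4. C1 stands at one end of this chain: it is bonded to its methyl carbon and, by a triple bond, to N6. N6 is drawn with a formal positive charge and has two neighbours, C1 and C9. C9 is drawn with a formal negative charge, and its neighbours are N6, C3 and the hydrogen. C3 is joined to C9 by a single bond and to N4 by a double bond, and its third neighbour is the carbon of the difluoromethyl group, which bears two fluorines and a hydrogen. N4, at the other end of the chain, has two neighbours, C3 and its methyl carbon. The two charges sit on adjacent atoms, so the molecule as a whole is neutral. One bond forms in this step: C1-N4, between the two ends of the chain. No bond breaks as drawn; the other three changes are changes of order. In a drawing of the product with alternating bonds, C1-N6 drops from a triple to a double bond, C3-N4 drops to a single bond and C9-C3 rises to a double bond. The product `C[c:1]1[n:6][cH:9][c:3](C(F)F)[n:4]1C` is new in its five-membered ring of C1, N6, C9, C3 and N4, closed by C1-N4; N4 now bears three bonds to carbon, C1 sits between the two ring nitrogens with its methyl group, and the formal charges are gone. Both barriers count from the reactant at its lowest located minimum, at B3LYP-D3(BJ)/def2-SVP, with geometries and harmonic frequencies of that level, as an ideal gas at 298.15 K and 1 atm; in this class one molecule passes through the saddle point. From electronic to Gibbs free energy a barrier adds three changes: zero-point energy, thermal enthalpy, and entropy times minus the temperature. 1.5 kcal/mol in electronic energy, 2.3 kcal/mol in free energy: a correction of +0.8 kcal/mol. One molecule keeps its translation and nearly all its rotation: the entropy term alone comes to +1.5 kcal/mol. 43 reactions counted for the class: a median correction of +0.7 kcal/mol, four in five between +0.2 kcal/mol and +1.1 kcal/mol; here it lies inside that range. A margin of 0.5 kcal/mol around the electronic barrier plus 0.7 kcal/mol took in at least four in five of these reactions: keep it for a further reaction. This reaction's own sum, 2.2 kcal/mol, misses the computed 2.3 kcal/mol by 0.1 kcal/mol: inside the margin.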